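What did the forecaster have in view, and what was hidden? It had the two drawn structures, `C[C@H:9](N)[C:2](=O)/[CH:7]=[CH:3]\N` and `C[CH:9](N)[CH:3](N)[CH:7]=[C:2]=O`, the list of bonds that change, the level and the medium. It had no number of any kind.

The drawings alone say this much. In the reactant C9 carries a methyl group and an amino group and is bonded to the carbonyl carbon C2. In the product C9 is bonded to C3, the carbon that carries the other amino group. Between the two pictures C9-C3 forms and C9-C2 breaks. C2-C7 rises to a double bond, and C7-C3 drops to a single bond. The four reacting atoms C9, C2, C7 and C3 make a ring of four at the saddle point.

What did the forecaster make of this? The forecaster reasoned that a saturated carbon shifting between two carbons would be held only partially by both at once, with little overlap to help. It therefore expected a high barrier. The forecaster thought that the amino group on C9 could steady radical or cationic character on the migrating carbon, and it thought that the amino group on C3 would make that carbon willing to accept the group. Both effects were expected to temper the barrier. The forecaster judged that the product should lie above the reactant, because a conjugated system would be given up for a cumulated one. From this it inferred that the transition state would be late. The forecaster pictured the two partial bonds as close in length, and it guessed that the forming one would be slightly the longer.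

What has to be known first is the geometry. At the saddle point the calculation gives 2.36 Å for C9-C3 and 2.25 Å for C9-C2 at the transition state. How much bonding is left at those distances? Here bond orders are Wiberg bond orders in the IAO basis and charges are IAO charges, at B3LYP-D3(BJ)/def2-SVP on the data set's geometries. The calculation gives a bond order of 0.29 for C9-C3 at the transition state and a bond order of 0.33 for C9-C2. On how far each has come: C9-C3 has made 30% of its change in bond order, and C9-C2 has made 65% of its change in bond order. For the pair, the two forming and breaking bonds have made 48% of their change in bond order on average. The other two ring bonds show a bond order of 1.54 for C2-C7 and a bond order of 1.12 for C7-C3.

Next, whose energies are these, and how are they counted? For everything below, the level is B3LYP-D3/TZVP in the gas phase and the energies are given in electronic energy, unless something else is named; a barrier is counted from the reactant as the data set optimised it on its own. The energies are the RGD1 data set's own, at B3LYP-D3/TZVP; the set assigned the saddle point to this reaction with a trained classifier and reports no path followed from it at a DFT level; bond orders and charges are ours, at B3LYP-D3(BJ)/def2-SVP on the data set's geometries. How high is the saddle point? The calculation gives a barrier of 69.4 kcal/mol in electronic energy at B3LYP-D3/TZVP in the gas phase (above the reactant as the data set optimised it on its own). Where does the product stand? The calculation gives a reaction energy of 14.6 kcal/mol in electronic energy at B3LYP-D3/TZVP in the gas phase (between the molecules of the two sides, each as the data set optimised it on its own). For the way back it gives a reverse barrier of 54.9 kcal/mol in electronic energy at B3LYP-D3/TZVP in the gas phase (above the product as the data set optimised it on its own).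

Now the verdicts, one at a time. On the forming bond: the blind forecast of 2.18 Å for C9-C3 at the transition state came out 0.18 Å too short. On the breaking bond: the forecast of 2.10 Å for C9-C2 came out 0.15 Å too short, which counts as a hit. On the character of the saddle point: the blind forecast that the transition state would be late does not hold: this is a central transition state. On the height: the blind forecast of 52.0 kcal/mol for the barrier in electronic energy at B3LYP-D3/TZVP in the gas phase (above the reactant as the data set optimised it on its own) came out 17.4 kcal/mol too low.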